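How far does the barrier of this hydrogen shift differ from level to level when one set of optimised structures serves them all?

The reaction as drawn is `[H]/[N:2]=[CH:4]/NC(C)=O>>CC(=O)N[C-:4]=[NH2+:2]`. On the left, C4 carries H4 and a nitrogen that bears an acetyl group, and C4 is joined by a double bond to N2, whose only other partner is a hydrogen. On the right, the acetyl-bearing nitrogen still sits on C4, the former H4 stands on N2, and the drawing puts a formal negative charge on C4 and a formal positive charge on N2. Reading the two sides against each other, N2-H4 forms and C4-H4 breaks, so H4 travels between two atoms that are bonded to each other. C4-N2 is drawn as a double bond on both sides. At the saddle point the reacting atoms N2, C4 and H4 form a ring of three atoms.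

The saddle point and the minima on both sides were optimised at B3LYP-D3(BJ)/def2-SVP, and every other level is a single point on those geometries. What does each of the other levels do to the barrier, and in which direction? How high is the barrier at each level, and what becomes of the reaction energy?

Unless something else is named, an energy here is an electronic energy at B3LYP-D3(BJ)/def2-SVP in the gas phase, and a barrier is counted from the minimum at the reactant end of the path.

Take the single points one at a time, beginning with the one that keeps the basis set of the optimisation. Going from B3LYP-D3(BJ)/def2-SVP to B3LYP/def2-SVP//B3LYP-D3(BJ)/def2-SVP, in electronic energy in the gas phase, moves the barrier, counted from the minimum at the reactant end of the path, by 0.3 kcal/mol, which counts as about the same. The next single point changes both functional and basis set. Going from B3LYP-D3(BJ)/def2-SVP to M06-2X/def2-TZVP//B3LYP-D3(BJ)/def2-SVP, in electronic energy in the gas phase, lowers the barrier, counted from the minimum at the reactant end of the path, by 1.1 kcal/mol. The last single point has a third functional on that same basis set. Going from B3LYP-D3(BJ)/def2-SVP to ωB97M-V/def2-TZVP//B3LYP-D3(BJ)/def2-SVP, in electronic energy in the gas phase, lowers the barrier, counted from the minimum at the reactant end of the path, by 2.7 kcal/mol.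

With the shifts set down, the barriers themselves come in the same order of levels, opening with the level of the optimisation. The barrier in electronic energy above the minimum at the reactant end of the path in the gas phase, always with the saddle point and the minima on both sides as optimised at B3LYP-D3(BJ)/def2-SVP, comes to 83.5 kcal/mol at B3LYP-D3(BJ)/def2-SVP, 83.2 kcal/mol at B3LYP/def2-SVP, 82.5 kcal/mol at M06-2X/def2-TZVP and 80.8 kcal/mol at ωB97M-V/def2-TZVP.

The two ends of the path remain, again in the same order of levels. The calculation arrives first at a reaction energy in electronic energy between the minima at the two ends of the path at B3LYP-D3(BJ)/def2-SVP in the gas phase that comes to 31.5 kcal/mol. Next comes a reaction energy in electronic energy between the minima at the two ends of the path at B3LYP/def2-SVP//B3LYP-D3(BJ)/def2-SVP in the gas phase that comes to 31.3 kcal/mol. The third entry is a reaction energy in electronic energy between the minima at the two ends of the path at M06-2X/def2-TZVP//B3LYP-D3(BJ)/def2-SVP in the gas phase that comes to 30.9 kcal/mol. The series closes with a reaction energy in electronic energy between the minima at the two ends of the path at ωB97M-V/def2-TZVP//B3LYP-D3(BJ)/def2-SVP in the gas phase that comes to 30.0 kcal/mol.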